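The bonds to make and break can be read off the drawing, `COCc1ccc[c:3]([N+:5]#[C-:9])c1>>COCc1ccc[c:3]([C:9]#[N:5])c1`: C3-C9 has to form and C3-N5 has to break. As drawn, from left to right, this step is a rearrangement of an isocyanide to a nitrile.

The starting material is a benzene ring with two substituents, and they sit meta to each other, with one ring carbon between them. The other four ring carbons each carry a hydrogen. One substituent is the methoxymethyl group: a methylene carbon on the ring, then an ether oxygen, then a methyl group. The other is the isocyano group on C3, attached through nitrogen. C3 is a ring carbon bonded to N5, and N5 is triply bonded to the terminal carbon C9. As drawn, N5 carries a formal plus charge and C9 a formal minus charge, and the molecule is neutral overall. N5 has two neighbours, C3 and C9, while C9 has one, N5.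

This is one molecule going to one molecule, with no partner and no reagent in the equation. Nothing is added and nothing leaves, so the two sides are isomers made of the same atoms. Two bonds change, one forming and one breaking, and both of them are at C3. The methoxymethyl group and the four ring hydrogens stand unchanged on both sides, and N5 and C9 are triply bonded on both sides.

In the product, C3 bears C9 through the new bond, N5 is the terminal atom, and the formal charges are gone: the ring carries a cyano group, attached through carbon.

Electronic energies in the gas phase, barriers from the reactant at its lowest located minimum; both levels on geometries from B3LYP-D3(BJ)/def2-SVP. From B3LYP-D3(BJ)/def2-SVP to B3LYP-D3(BJ)/def2-TZVP this step's barrier goes from 42.2 kcal/mol to 39.3 kcal/mol: by -2.9 kcal/mol. The 192 steps of its class computed alike show -2.8 kcal/mol in the median for that change, eight of ten between -3.4 kcal/mol and -2.5 kcal/mol: this step lies inside that span. Add the class's median to a barrier at B3LYP-D3(BJ)/def2-SVP: in eight of ten or more of these steps the sum lay within 0.6 kcal/mol of the barrier at B3LYP-D3(BJ)/def2-TZVP; on a next step of the class allow for as much. On this step itself 42.2 kcal/mol with the median added gives 39.4 kcal/mol, 0.1 kcal/mol from the 39.3 kcal/mol at B3LYP-D3(BJ)/def2-TZVP: within that allowance.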